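`CO[C:4]1=[C:7](C=O)[C@H:8]2CC[C@@H:5]1[C:1]2=[O:2]>>CO[C:4]1=[CH:5]CC[CH:8]=[C:7]1C=O.[C-:1]#[O+:2]`

`CO[C:4]1=[C:7](C(C)C)[C@H:8]2CC[C@@H:5]1[C:1]2=[O:2]>>CO[C:4]1=[CH:5]CC[CH:8]=[C:7]1C(C)C.[C-:1]#[O+:2]`

One class holds both reactions shown: taken from left to right as drawn, either one is a cheletropic loss of carbon monoxide from a cyclic ketone to a diene.

The single change between the two structures is the group on C7: a formyl group in the formyl member, an isopropyl group in the isopropyl member. The left-hand side of each reaction is one molecule, a bicyclic ketone: a six-membered ring spanned by a carbonyl bridge. The carbon of that bridge, C1, is bonded to O2 and to the ring atoms C5 and C8, and the ring has its double bond at C7-C4. The right-hand side is two molecules: a cyclohexadiene and carbon monoxide, the latter made up of C1 and O2. In both members, two bonds are gone on the right-hand side: C8-C1 and C5-C1. C8-C7 rises to a double bond, C4-C5 rises to a double bond and C1-O2 rises to a triple bond, while C7-C4 drops to a single bond. The changed group stands on C7 on both sides, and C7 is itself an atom whose bonds change, as one end of C8-C7 and of C7-C4. On the left-hand side, C7 is a carbon of the ring double bond, next to the bridgehead C8. On the right-hand side, C7 is an inner carbon of the diene.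

Reaction energies are ranked with their signs, the more negative being the lower, and not ranked at 1.0 kcal/mol or less apart; both reaction energies are defined alike: the difference between the separate, relaxed molecules of the two sides, with the left-hand side subtracted; only the kind of energy changes; level and medium stay B3LYP-D3(BJ)/def2-SVP and the gas phase; neither kind of energy has structures of its own: structures and harmonic frequencies are those of B3LYP-D3(BJ)/def2-SVP; each free energy is that of ideal gases at 1 atm and 298.15 K; one molecule ends as two in both reactions: translation and rotation are gained at the cost of vibration, a gain of entropy that the free energy counts and the electronic energy does not.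

In electronic energy the formyl member shows a reaction energy of 12.8 kcal/mol, the isopropyl member one of 8.3 kcal/mol: a difference of 4.5 kcal/mol, and the isopropyl member lies lower.

The formyl member's reaction energy in free energy amounts to -2.1 kcal/mol, the isopropyl member's to -5.0 kcal/mol, so that the isopropyl member lies 2.9 kcal/mol lower.

The isopropyl member's reaction energy less the formyl member's equals the energy of an exchange on paper, in which the isopropyl member's reaction runs forwards and the formyl member's backwards.

The formyl member's reaction energy shifts by -14.9 kcal/mol between electronic energy and free energy; the isopropyl member's shifts by -13.3 kcal/mol; the difference was -4.5 kcal/mol and becomes -2.9 kcal/mol: a change of 1.6 kcal/mol.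

For 320 pairs from 264 reactions of the class, 0.3 kcal/mol is the median size of a difference's change, 14.8 kcal/mol that of a reaction energy's shift; in eight pairs out of ten the change is 0.7 kcal/mol or less; of 192 pairs with a lower member in electronic energy, that member is still the lower in free energy in 163, the other one in none, and the call is too close in 29; this pair is part of that count.

In the case of one more pair from this class, the difference in electronic energy serves as the estimate in free energy, to within 0.7 kcal/mol eight times out of ten; of the 192 ranked pairs the ranking survives in 163; the 0.3 kcal/mol of a difference compares with 14.8 kcal/mol for a reaction energy on its own: at least double; what is measured is the change of the kind of energy, not the error of the harmonic treatment.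

In this pair the difference changes by 1.6 kcal/mol, outside the rule's 0.7 kcal/mol; the ranking is the same both times: the isopropyl member lies lower in electronic energy and in free energy.

How often such an estimate holds was counted on some computed cases of the class; for further cases it may hold less often.

On the same geometries the more reliable ωB97M-V/def2-TZVP gives electronic reaction energies of +7.5 kcal/mol for the formyl member and +5.0 kcal/mol for the isopropyl member. In free energy, by the same corrections as above, they become -7.4 kcal/mol for the formyl member and -8.3 kcal/mol for the isopropyl member, so there the two reaction energies are too close to rank.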